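Question: for the rearrangement `Cc1ccc(/[CH:9]=[CH:2]/[CH2:3][O:5][CH:8]=[CH2:6])cc1>>Cc1ccc([C@@H:9]([CH2:6][CH:8]=[O:5])[CH:2]=[CH2:3])cc1`, follow the changing bonds along the computed path and say where the transition state lies, in which order the bonds change and how high the barrier is.

Answer. Start at the reactant end, with every bond as drawn in `Cc1ccc(/[CH:9]=[CH:2]/[CH2:3][O:5][CH:8]=[CH2:6])cc1`. The oxygen O5 links two fragments. On one side it carries the vinyl group, C8 doubly bonded to the terminal methylene C6. On the other side it is bonded to the methylene C3, which is joined to C2, and C2 is doubly bonded to C9, the carbon that bears the tolyl ring. The product `Cc1ccc([C@@H:9]([CH2:6][CH:8]=[O:5])[CH:2]=[CH2:3])cc1` has a different connectivity. C6-C9 forms as a new carbon-carbon bond, and O5-C3 breaks. The four bonds in between shift with them: C8-O5 rises to a double bond and gives the aldehyde, C3-C2 rises to a double bond and gives a terminal vinyl group, C6-C8 drops to a single bond, and C2-C9 drops to a single bond. The six reacting atoms C6, C8, O5, C3, C2 and C9 form a ring of six atoms at the transition state, and its shape is a chair.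

Three things are open. Where on the path does the transition state lie? Do C6-C9 and O5-C3 change together or one after the other? How high is the barrier?

Two conventions are needed for what comes next. For the energies, the level is B3LYP-D3(BJ)/def2-SVP in the gas phase and the energies are given in electronic energy, unless something else is named; a barrier is counted from the minimum at the reactant end of the path. For the bonds, by bond order is meant the Wiberg bond order in the IAO basis.

Look now at the two ends of the six-atom chain, C6 and C9, and at the link between O5 and C3, near the start of the stretch: at 4% of the stretch of the path in which the bonds change the electronic energy at B3LYP-D3(BJ)/def2-SVP in the gas phase is 12.4 kcal/mol above the minimum at the reactant end of the path, with C6-C9 at 2.68 Å (bond order 0.04), O5-C3 at 1.51 Å (0.86).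

Next comes the top of the profile. In the calculation, the transition state comes at 41% of the stretch of the path in which the bonds change, and judged by how far the bond changes have come, the transition state is central. At that point, O5-C3 is further along than C6-C9 at the transition state.

The same two contacts are worth a second look close to the product end, where the aldehyde and the terminal vinyl group of the product are to be found: at 96% of the stretch of the path in which the bonds change the electronic energy at B3LYP-D3(BJ)/def2-SVP in the gas phase is 0.4 kcal/mol above the minimum at the reactant end of the path, with C6-C9 at 1.67 Å (bond order 0.88), O5-C3 at 2.49 Å (0.03).

As for the shape of the profile, the path runs in one stage. On the sequence within it, along the path O5-C3 changes before C6-C9.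

The height remains. The path itself has a 25.9 kcal/mol barrier in electronic energy above the minimum at the reactant end of the path at B3LYP-D3(BJ)/def2-SVP in the gas phase. A single-point energy on the same geometries yields a 31.6 kcal/mol barrier in electronic energy above the minimum at the reactant end of the path at ωB97M-V/def2-TZVP//B3LYP-D3(BJ)/def2-SVP in the gas phase.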